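How far along its path does the saddle point of this step lie, and does this step go with the others of its class?

Begin at the reactant end of the path, before any bond has started to change. The reaction as drawn is `C[C:6](C)=[O+:3][O-:9].Fc1cc(F)cc(C[OH:7])c1>>C[C:6](C)([O:3][OH:9])[O:7]Cc1cc(F)cc(F)c1`. As drawn, from left to right, this step is a gas-phase addition of the O-H bond of a single water or alcohol molecule across a carbonyl oxide.

Take the two partners one at a time. The carbonyl oxide is `C[C:6](C)=[O+:3][O-:9]`. Its central carbon, C6, carries two methyl groups and is joined by a double bond to O3. O3 bears a formal positive charge and is joined by a single bond to the terminal oxygen, O9, which bears a formal negative charge. C6, O3 and O9 form a chain of three atoms, and none of them carries a hydrogen.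

The alcohol is `[OH:7]Cc1cc(F)cc(F)c1`. Its oxygen, O7, carries the hydrogen H7 and, on its other side, a methylene group. That methylene group stands on a six-membered benzene ring, and the ring bears two fluorine atoms, each meta to the methylene group. The methylene carbon separates O7 from the ring, and neither fluorine stands on a reacting atom.

Now the changes at these atoms. Two bonds form and one breaks. C6-O7 forms, joining the alcohol oxygen to the central carbon of the carbonyl oxide. O9-H7 forms, placing the hydrogen on the terminal oxygen. O7-H7 breaks, in the same step, so H7 changes its partner from O7 to O9. Beside these three, C6-O3 drops to a single bond, and the formal charges on O3 and O9 are gone. The oxygen-oxygen bond stays in place as drawn.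

At the other end of the path, two molecules have become one, `C[C:6](C)([O:3][OH:9])[O:7]Cc1cc(F)cc(F)c1`. C6 now has four single bonds, to its two methyl groups, to O3 and to O7. O3, O9 and H7 make up a hydroperoxy group on C6. O7 still carries the methylene group, and the ring with its two fluorine atoms stands as it did in the alcohol.

A bond's progress is the share made of its change in Wiberg bond order from end to end of the path; the energies, electronic, in the gas phase, at B3LYP-D3(BJ)/def2-SVP, count from the complex of the two partners. 13.6 kcal/mol up to the saddle point, -19.7 kcal/mol from end to end of the path. The saddle point in numbers: C6-O7 2.02 Å (bond order 0.33), O9-H7 1.35 Å (bond order 0.35) and O7-H7 1.13 Å (bond order 0.54). At the saddle point the three forming and breaking bonds have come 31% of their way on the mean; its class, 79 steps computed alike, has a median of 27%, with eight of ten from 20% to 32%: this step lies at the upper edge of that span, within a point of its end. Up to a reaction energy of -31.0 kcal/mol, their median, these steps make up the more downhill half, with saddle points at a median of 23%; the other half at 29%: in this class the bonds have come less far at the saddle points of the more downhill steps; this step is of the less downhill half. Three classes, computed alike and ordered by their median reaction energies, each with that median and, behind it, the median of how far the bonds have come at its saddle points: 30 steps of the kind a gas-phase four-centre addition of a single alcohol molecule across the two carbons of a ketene: -38.7 kcal/mol, 46%; this step's own class, 79 steps: -31.0 kcal/mol, 27%; 47 steps of the kind an addition of a carboxylic acid to a carbodiimide over a ring of six, giving the O-acylisourea: -5.9 kcal/mol, 48%. Eight of ten or more of the steps of this step's class keep within 7 points of its median; allow for as much on a next step of the class; less far the more downhill that next step is.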